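What the forecaster could see is what we have on this board: the structures, the bonds that change, the level, the medium and the question; what it could not see is any number of the calculation. We draw the step out: `CO/[CH:6]=[CH:2]/[CH:1]=[CH2:7].CO/[CH:9]=[CH:4]/C=O>>CO[C@@H:6]1[CH:2]=[CH:1][CH2:7][C@H:9](OC)[C@H:4]1C=O`. The step drawn here, read from left to right, is a Diels-Alder reaction. Partner A is `[CH2:7]=[CH:1]/[CH:2]=[CH:6]/OC`, which bears C1, C2, C6 and C7, and partner B is `CO/[CH:9]=[CH:4]/C=O`, which bears C4 and C9. Let us read the drawing slowly. C6 carries a methoxy group, C9 carries a methoxy group, and C4 carries the formyl group. Going across the arrow, C7-C9 and C6-C4 form, C1-C2 rises to a double bond, and C7-C1, C2-C6 and C9-C4 each drop to a single bond. The product ring holds six atoms: C6, C2, C1, C7, C9 and C4.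

The forecaster reasoned that the methoxy group on C6 would push density along the chain onto C7. On partner B it expected the aldehyde group to pull density away from C9, but it reasoned that the methoxy group on C9 would blunt that pull. The forecaster judged that this blunting would leave the reaction less activated, and it guessed a barrier to match. The forecaster expected C7-C9 to form ahead, since that bond would join the nucleophilic end to the electrophilic carbon. It expected C6-C4 to lag because that bond would join two substituted carbons, and it guessed a length for each. The forecaster concluded that two long bonds and a strongly exothermic change would make the transition state early.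

Now we turn to the energies, and what follows is electronic energy at ωB97M-V/def2-TZVP on geometries from B3LYP-D3(BJ)/def2-SVP in the gas phase, with each barrier counted from the separated molecules, wherever nothing else is named. In the calculation the whole step comes out with a -32.8 kcal/mol reaction energy in electronic energy between the separate, relaxed molecules of the two sides at ωB97M-V/def2-TZVP//B3LYP-D3(BJ)/def2-SVP in the gas phase. How high is the pass on the way there? The barrier in electronic energy above the separated molecules in the gas phase, always with the saddle point and the minima on both sides as optimised at B3LYP-D3(BJ)/def2-SVP, comes to 15.2 kcal/mol at B3LYP-D3(BJ)/def2-SVP, 22.0 kcal/mol at M06-2X/def2-TZVP, 20.6 kcal/mol at ωB97X-D/6-311+G(d,p), 22.4 kcal/mol at ωB97X-D/def2-TZVP and 22.6 kcal/mol at ωB97M-V/def2-TZVP. The blind forecast of 17.0 kcal/mol for the barrier in electronic energy above the separated molecules at ωB97M-V/def2-TZVP//B3LYP-D3(BJ)/def2-SVP in the gas phase lies 5.6 kcal/mol under the calculated value.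

Next come the frontier orbitals, where the gap from the HOMO of partner B to the LUMO of partner A at B3LYP-D3(BJ)/def2-SVP, 6.2 eV, is larger than the gap from the HOMO of partner A to the LUMO of partner B at B3LYP-D3(BJ)/def2-SVP, 4.3 eV. For the electrons at the saddle point, the bond orders are of Wiberg's kind, in the IAO basis and the charges are IAO charges, at B3LYP-D3(BJ)/def2-SVP. Between the two molecules, partner A has given up 0.24 e of charge at the transition state, and partner B has taken up 0.24 e of charge at the transition state. What does it cost to bring each molecule into its saddle-point shape? The electronic distortion energy of partner A at B3LYP-D3(BJ)/def2-SVP in the gas phase, 19.1 kcal/mol, and that of partner B, 18.6 kcal/mol, are about the same. Against that cost stands an electronic interaction energy of -22.5 kcal/mol between the two distorted partners at the transition state at B3LYP-D3(BJ)/def2-SVP in the gas phase.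

Let us look at the geometry now, starting from where the two new bonds end up. The path closes with C7-C9 at 1.54 Å at the product end of the path and C6-C4 at 1.54 Å. The saddle point is a structure with a single imaginary frequency of 473i cm-1. On the methylene side of the ring, the optimised structure has C7-C9 at 1.90 Å at the transition state. The forecast of 2.10 Å for C7-C9 is 0.20 Å longer than the calculated value. Across the ring we read C6-C4 at 2.81 Å. The forecast of 2.60 Å for C6-C4 is 0.21 Å shorter than the calculated value. In the motion over the pass, C7-C9 makes up 93% of the stretching of the two forming bonds in the imaginary mode, and C6-C4 makes up 7% of the stretching of the two forming bonds in the imaginary mode.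

How far have the bonds come? Along the chain of partner A we find a C1-C2 bond order of 1.39 at the transition state, a C7-C1 bond order of 1.36 and a C2-C6 bond order of 1.47. In partner B we find a C9-C4 bond order of 1.26. The two new bonds stand at a C7-C9 bond order of 0.54 and a C6-C4 bond order of 0.15. C7-C9 has covered 55% of the way to its product bond order, and C6-C4 has covered 15% of the way to its product bond order. The two forming bonds have made 35% of their change in bond order on average. The blind forecast that the transition state would be early holds: this is an early transition state.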